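The bond to make in `CCC(C)(C)[S@H+:1][Si-:8](C)C>>CCC(C)(C)[S:1][SiH:8](C)C` is Si8-H1, and the bond to break is S1-H1. As drawn, from left to right, this step is a shift of a hydrogen from sulfur to silicon in the Lewis adduct of a silylene with a single thiol molecule, the second half of the insertion into the S-H bond, computed in the gas phase. The reactant, `CCC(C)(C)[SH+:1][Si-:8](C)C`, has three bonds at S1: to H1, to Si8 and to a carbon that carries two methyl groups and an ethyl group. S1 is drawn with a positive formal charge. Si8 is drawn with a negative formal charge and holds three bonds, two of them to methyl groups and one to S1. H1 passes from S1 to Si8. The product, `CCC(C)(C)[S:1][SiH:8](C)C`, is a neutral molecule with two bonds at S1 and four bonds at Si8, among them the new Si8-H1. Both formal charges are gone from the drawing. One level serves throughout, B3LYP-D3(BJ)/def2-SVP, and the energies are electronic; each barrier stands above the reactant at its lowest located minimum; no structure was relaxed in a solvent model: each such model acts on the gas-phase geometries as they are. From the gas phase to a conductor-like polarizable continuum model of acetonitrile this step's barrier goes from 12.8 kcal/mol to 15.6 kcal/mol, a shift of +2.8 kcal/mol with the change of medium. Taking the 141 counted steps of the class together, the shifts centre on a median of +3.7 kcal/mol, with eight of ten inside +2.8 kcal/mol to +4.6 kcal/mol; this step, itself counted, lies at the lower edge of that span. Should a further step of the class come up, to get the barrier in the conductor-like model of acetonitrile, add 3.7 kcal/mol to the one in the gas phase; the margin on that is 0.9 kcal/mol, the farthest that the span runs from its median; that margin is on the change of medium alone. With this step's own numbers the rule reads 12.8 kcal/mol plus 3.7 kcal/mol, or 16.5 kcal/mol; the calculation in the conductor-like model of acetonitrile gives 15.6 kcal/mol, and that leaves 0.9 kcal/mol, inside the margin; with nothing added the gap would be 2.8 kcal/mol.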